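The forecaster thought that one of these two molecules should be a very reactive partner. The two stand in this drawing: `C/[N+:4]([CH2-:8])=[CH:3]/[C:7](C)=[O:1].FC(F)(F)[C:2]#[CH:10]>>C[N:4]1[CH2:8][C:2](C(F)(F)F)=[CH:10][C@@H:3]1[C:7](C)=[O:1]`. The step drawn here, read from left to right, is a 1,3-dipolar cycloaddition of an azomethine ylide to an alkyne. Partner A is `[CH2-:8]/[N+:4](C)=[CH:3]\[C:7](C)=[O:1]`, which bears O1, C3, N4, C7 and C8, and partner B is `[CH:10]#[C:2]C(F)(F)F`, which bears C2 and C10.

What can be read from the drawing alone? In partner A, N4 carries a methyl group and is joined to C3 and to the methylene end C8. C3 bears the acetyl group, which holds C7 and O1. In partner B, C2 bears the trifluoromethyl group and C10 bears a hydrogen. C3-C10 and C8-C2 are the two new bonds, C10-C2 is drawn triple on the left and double on the right, and C3-N4 goes from double to single. The product is a five-membered ring holding one nitrogen.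

What should happen between the partners? The forecaster reasoned that the high-lying occupied orbital of partner A should feed the empty orbital of partner B. It expected the trifluoromethyl group to lower that empty orbital. It also expected the acetyl group to lower the occupied orbital somewhat and to stand in the way near C3. From these points the forecaster judged how high the barrier should be. For the lengths, the forecaster reasoned that C8 should have the largest coefficient and should form its bond first. It expected C8-C2 to be the shorter contact and C3-C10 the longer one, lengthened by the acetyl group. The forecaster concluded that a reactive partner A and a strongly exothermic step should give an early transition state.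

Is this one event or a sequence of events? The path runs in one stage, and the saddle point has a single imaginary frequency of 264i cm-1.

How long are the two contacts there? The optimised structure has a C3-C10 distance of 2.53 Å at the transition state. The forecast of 2.50 Å for C3-C10 was 0.03 Å too short, which counts as a hit. Its partner contact stands at a C8-C2 distance of 2.38 Å. The forecast of 2.22 Å for C8-C2 was 0.16 Å too short. C3-C10 at the transition state, 2.53 Å, is longer than C8-C2, 2.38 Å. And where do the two bonds arrive? The path ends with a C3-C10 distance of 1.52 Å at the product end of the path and a C8-C2 distance of 1.52 Å.

Distances alone leave open how much bonding exists at the saddle point, so bond orders have to be asked for. The bond orders are of Wiberg's kind, in the IAO basis and the charges are IAO charges, at B3LYP-D3(BJ)/def2-SVP. The saddle point carries C3-C10 with a bond order of 0.19 at the transition state and C8-C2 with a bond order of 0.22. C3-C10 has covered 19% of the way to its product bond order, and C8-C2 has covered 22% of the way to its product bond order. The two forming bonds have made 21% of their change in bond order on average. The blind forecast that the transition state would be early holds: this is an early transition state. At the transition state, C8-C2 and C3-C10 are about equally far along.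

What of the bonds around them? The alkyne unit has C10-C2 with a bond order of 2.60 at the transition state. Partner A has C8-N4 with a bond order of 1.42, C3-C7 with a bond order of 1.15 and C7-O1 with a bond order of 1.70.

How much charge has moved between the partners? Partner A has given up 0.15 e of charge at the transition state, and partner B has taken up 0.15 e of charge at the transition state. Which pair of frontier orbitals stands closer? The gap from the HOMO of partner A to the LUMO of partner B at B3LYP-D3(BJ)/def2-SVP, 4.9 eV, is smaller than the gap from the HOMO of partner B to the LUMO of partner A at B3LYP-D3(BJ)/def2-SVP, 7.6 eV.

What remains is the energy, and the first question is what the partners pay to take their saddle-point shapes. What follows is electronic energy at B3LYP-D3(BJ)/def2-TZVP on geometries from B3LYP-D3(BJ)/def2-SVP in the gas phase, with each barrier counted from the separated molecules, wherever nothing else is named. The electronic distortion energy of partner A at B3LYP-D3(BJ)/def2-SVP in the gas phase, 6.2 kcal/mol, and that of partner B, 7.2 kcal/mol, are about the same. Next comes an electronic interaction energy of -16.6 kcal/mol between the two distorted partners at the transition state at B3LYP-D3(BJ)/def2-SVP in the gas phase.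

How much does the whole step set free? Across it the calculation gives a -68.4 kcal/mol reaction energy in electronic energy between the separate, relaxed molecules of the two sides at B3LYP-D3(BJ)/def2-TZVP//B3LYP-D3(BJ)/def2-SVP in the gas phase.

And how high is the saddle point? Seen from the partners in contact, there is a 7.5 kcal/mol barrier in electronic energy above the complex of the two partners at B3LYP-D3(BJ)/def2-TZVP//B3LYP-D3(BJ)/def2-SVP in the gas phase. One set of structures, the saddle point and the minima on both sides as optimised at B3LYP-D3(BJ)/def2-SVP, gives a barrier in electronic energy above the separated molecules in the gas phase of 4.1 kcal/mol at B3LYP/6-31G(d), 2.0 kcal/mol at ωB97X-D/def2-TZVP and 0.2 kcal/mol at B3LYP-D3(BJ)/def2-TZVP. The blind forecast of 9.0 kcal/mol for the barrier in electronic energy above the separated molecules at B3LYP-D3(BJ)/def2-TZVP//B3LYP-D3(BJ)/def2-SVP in the gas phase was 8.8 kcal/mol too high. On the same geometries the more reliable ωB97M-V/def2-TZVP gives this step a reaction energy of -78.8 kcal/mol. ωB97M-V/def2-TZVP also gives this step a barrier of 0.1 kcal/mol above the separated molecules, though there it is not clearly the better level.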